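`C[C@@H]1C(=O)C=CC2=CC(=O)[C@@H](C[C@@]21C)[C@H]([C:7](=O)[O-:9])C.[CH3:4][Cl:3]`

Two bonds have to change here, O9-C4 and C4-Cl3, and you read both off `C[C@@H]1C(=O)C=CC2=CC(=O)[C@@H](C[C@@]21C)[C@H]([C:7](=O)[O-:9])C.[CH3:4][Cl:3]>>[C@]12([C@@H](C(C=CC1=CC([C@@H](C2)[C@@H](C)[C:7](=O)[O:9][CH3:4])=O)=O)C)C.[Cl-:3]`. On the left, the carboxylate oxygen O9 of the substrate is bonded to C7, and the chloromethane holds its chlorine on C4. On the right, O9-C4 forms and C4-Cl3 breaks. You then have a methyl ester and a chloride ion on that side. The fused rings are drawn the same on both sides. What happens here is a halide displacement at carbon by a carboxylate.

What is the barrier? And when you say "the barrier" of this one saddle point, which number do you mean? Several numbers can be correct at once. Fix the convention: the measure is gas-phase electronic energy, from the separated molecules, where nothing else is named. Both geometries and energies were obtained with OrbMol v2 (a neural network potential).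

What does that convention give you? The step faces a 6.8 kcal/mol barrier in electronic energy above the separate molecules. The path was traced from one starting conformer.

Now leave electronic energy behind. What happens to the soft vibrations? The treatment of low modes after Grimme places each vibration's entropy between that of a harmonic oscillator and that of a free rotor, the softer the vibration the closer to the rotor, while zero-point energy and enthalpy stay harmonic. On the scale of free energy (low modes treated after Grimme, at 298 K and 1 atm), the barrier from the isolated molecules lies 11.6 kcal/mol higher than in electronic energy. In free energy, the step faces an 18.4 kcal/mol barrier in free energy above the separate molecules.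

From where is the barrier counted? Two partners allow you two answers. Take electronic energy once more: the saddle point has a 17.0 kcal/mol barrier in electronic energy above the complex of the two partners. The electronic barrier is 10.2 kcal/mol higher from the two partners' complex than from the separated molecules. In free energy, the same saddle point has a 19.0 kcal/mol barrier in free energy above the complex of both partners. The potential approximates ωB97M-V in def2-TZVPD.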